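The forecaster's first thought on seeing `COC(=O)CC[S:7]C.COC[CH2:8][Br:1]>>COC[CH2:8][S@+:7](C)CCC(=O)OC.[Br-:1]` was that the sulfur S7 would attack C8 and that Br1 would leave in the same event. As drawn, from left to right, this step is a bimolecular alkylation of a sulfide by an alkyl halide to a sulfonium salt. To fix the names, partner A is `COC(=O)CC[S:7]C`, which bears S7, and partner B is `COC[CH2:8][Br:1]`, which bears Br1 and C8.

Now read the structures with me. S7 carries a methyl group and a chain of two methylene carbons that ends at the ester group. C8 is a methylene carbon that bears Br1, and its neighbouring carbon holds the methoxy group. Two bonds change: S7-C8 forms and C8-Br1 breaks. On the product side you find S7 bonded to three carbons with a formal positive charge, and Br1 alone as bromide.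

What did the forecaster make of the groups? It reasoned that the ester group stood too remote from S7 to lower the electron density there by more than a little. It expected the methoxy oxygen to withdraw electrons slightly through the bonds, and it judged that C8 would remain an open primary centre. The forecaster concluded that neither group would count for much. How high should the climb be, then? The forecaster reasoned that charge would be separated from two neutral molecules and that the polar medium would help without removing the barrier. It settled on one figure, counted from the complex of the two partners, and you will hear that figure alongside the result.

Where should the saddle point lie along the path? The forecaster argued that the ionic products would draw the transition state toward the product side. It also reasoned that a soft sulfur forming a long bond would pull it back, and it concluded that the transition state would be central. And the two bonds at that point? The forecaster expected C8-Br1 to be stretched well past its normal length, and it expected S7-C8 to be still long.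

Now open the calculation and take the questions in turn. What does the path look like? The path runs in one stage, and the saddle point carries a single imaginary frequency of 368i cm-1.

Take the bromine side of the carbon. Along the path you meet a C8-Br1 distance of 1.99 Å at the reactant end of the path and a C8-Br1 distance of 2.58 Å at the transition state. The forecast of 2.50 Å for C8-Br1 is 0.08 Å shorter than the calculated value and counts as a hit.

What of the sulfur side? Here you meet an S7-C8 distance of 1.83 Å at the product end of the path and an S7-C8 distance of 2.53 Å at the transition state. The forecast of 2.50 Å for S7-C8 is 0.03 Å shorter than the calculated value and counts as a hit.

And the motion across the saddle point? S7-C8 makes up 54% of the stretching of the two forming and breaking bonds in the imaginary mode, and C8-Br1 makes up 46% of the stretching of the two forming and breaking bonds in the imaginary mode.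

How far have the bonds come? For this question you need a convention: the charges are IAO charges and the bond orders are of Wiberg's kind, in the IAO basis, at B3LYP-D3(BJ)/ma-def2-SVP (with p functions on hydrogen). The saddle point has a bond order of 0.37 for S7-C8 at the transition state and a bond order of 0.43 for C8-Br1. S7-C8 has covered 39% of the way to its product bond order, and C8-Br1 has covered 56% of the way to its product bond order. The two forming and breaking bonds have made 47% of their change in bond order on average, and the structure has a synchronicity of 0.81 at the transition state. On the look of the saddle point, the blind forecast that the transition state would be central holds: this is a central transition state.

Where does the electron density go? Partner A has given up 0.30 e of charge at the transition state, and partner B has taken up 0.30 e of charge at the transition state. You can set the frontier orbitals beside that. The gap from the HOMO of partner A to the LUMO of partner B at B3LYP-D3(BJ)/ma-def2-SVP (with p functions on hydrogen), 5.8 eV, is smaller than the gap from the HOMO of partner B to the LUMO of partner A at B3LYP-D3(BJ)/ma-def2-SVP (with p functions on hydrogen), 7.0 eV.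

Now we come to the energies, and you need their convention: energies are given in electronic energy with zero-point energy at ωB97M-V/def2-TZVP//B3LYP-D3(BJ)/ma-def2-SVP (with p functions on hydrogen) in a conductor-like polarizable continuum model of acetonitrile, unless something else is named, and a barrier is counted from the complex of the two partners; the geometries were optimised in that medium too. What does it cost to bend each partner into shape? The electronic distortion energy of partner B at B3LYP-D3(BJ)/ma-def2-SVP (with p functions on hydrogen) in a conductor-like polarizable continuum model of acetonitrile, 26.0 kcal/mol, is larger than that of partner A, 1.7 kcal/mol. Against those two costs stands an electronic interaction energy of -14.5 kcal/mol between the two distorted partners at the transition state at B3LYP-D3(BJ)/ma-def2-SVP (with p functions on hydrogen) in a conductor-like polarizable continuum model of acetonitrile. Where does the path end? The calculation closes it with a reaction energy of -9.1 kcal/mol in electronic energy with zero-point energy between the minima at the two ends of the path at ωB97M-V/def2-TZVP//B3LYP-D3(BJ)/ma-def2-SVP (with p functions on hydrogen) in a conductor-like polarizable continuum model of acetonitrile.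

One question remains: how high is the climb from the complex itself? The barrier in electronic energy with zero-point energy above the complex of the two partners in a conductor-like polarizable continuum model of acetonitrile, always with the saddle point and the minima on both sides as optimised at B3LYP-D3(BJ)/ma-def2-SVP (with p functions on hydrogen), comes to 15.7 kcal/mol at B3LYP-D3(BJ)/ma-def2-SVP (with p functions on hydrogen), 15.5 kcal/mol at B3LYP-D3(BJ)/def2-TZVP, 21.1 kcal/mol at M06-2X/def2-TZVP, 22.0 kcal/mol at ωB97X-D/def2-TZVP and 21.5 kcal/mol at ωB97M-V/def2-TZVP. The blind forecast of 22.0 kcal/mol for the barrier in electronic energy with zero-point energy above the complex of the two partners at ωB97M-V/def2-TZVP//B3LYP-D3(BJ)/ma-def2-SVP (with p functions on hydrogen) in a conductor-like polarizable continuum model of acetonitrile lies 0.5 kcal/mol over the calculated value and counts as a hit.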